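`O=[C:5]1[CH:8]=[C:2](C(F)(F)F)[C@@H:3]1c1cccnc1`

C5-C3 breaks, and this is the one link between atoms that is lost in the step; no new link forms between atoms that stand apart in the reactant. The remaining changes run along the carbon chain that is left: C5-C8 rises to a double bond, C2-C3 rises to a double bond, and C8-C2 drops to a single bond.

The reactant, `O=[C:5]1[CH:8]=[C:2](C(F)(F)F)[C@@H:3]1c1cccnc1`, is a four-membered carbon ring with a ketone and one ring double bond. Going round the ring from the carbonyl carbon C5, one meets C8, which bears a hydrogen, then C2, then C3, which is joined again to C5. The ring double bond lies between C8 and C2. C5 bears the oxygen and no other substituent. C2 carries the trifluoromethyl group. C3 carries a hydrogen and a pyridine ring, attached at the position meta to the ring nitrogen. C3 is the stereocentre of the reactant, with the hydrogen, the pyridyl group, C2 and C5 as its substituents.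

The product, `O=[C:5]=[CH:8]/[C:2](=[CH:3]\c1cccnc1)C(F)(F)F`, is an open chain at these atoms. C5 stands at its end, doubly bonded to the oxygen and to C8. C8 keeps its hydrogen and is joined to C2. C2 still bears the trifluoromethyl group, and C3 still bears its hydrogen and the pyridyl group. The stereocentre at C3 is gone. In its place the drawn structure has a defined geometry at the double bond between C2 and C3, with the pyridyl group on the same side as C8 and opposite the trifluoromethyl group.

A card of this reaction's class is counted over 59 reactions that we have computed ourselves, each with a path that joins its two ends; each is, as drawn, an electrocyclic ring opening of a cyclobutenone to a vinylketene; all of them have an aryl or hetaryl group as their varied group. Energies are electronic energies at ωB97M-V/def2-TZVP//B3LYP-D3(BJ)/def2-SVP in the gas phase; a barrier counts from the minimum at the reactant end of the path. The card's barriers have a median of 29.2 kcal/mol; eight of ten lie between 24.1 kcal/mol and 37.2 kcal/mol. With each member left out in turn, the median of the others misses its barrier by 4.5 kcal/mol on the mean and comes within two kcal/mol for 20% of them. Made without this reaction, the estimate is 29.2 kcal/mol. The calculation gives a barrier of 28.6 kcal/mol. Among the card's barriers this one lies inside the span that holds eight of ten. The estimate is 0.6 kcal/mol too high; this miss is smaller than the card's mean error, 4.5 kcal/mol. At the saddle point, for C5-C3 the card's middle eight tenths run from 2.11 Å to 2.17 Å, the card's estimate is 2.13 Å, the calculated length 2.13 Å. By how far its bonds have changed, this is a central transition state.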